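Student: How high is the barrier for this allylic thiocyanate to turn into the isothiocyanate, and how much does that number depend on the level of theory?

Tutor: Start with the bonds that have to be made and broken in `C[C:2](C)(/[CH:8]=[CH:9]/c1ccc(F)cc1)[S:1][C:6]#[N:4]>>C[C:2](C)=[CH:8][C@@H:9](c1ccc(F)cc1)[N:4]=[C:6]=[S:1]`: N4-C9 forms and S1-C2 breaks. Now read the left side atom by atom. C2 carries two methyl groups and S1, and it is joined to C8, which has a double bond to C9. C9 bears the fluorophenyl ring. S1 is joined to C6, and C6 has a triple bond to N4. On the right side, N4 is bonded to C9. C2-C8 rises to a double bond, C8-C9 drops to a single bond, C6-S1 rises to a double bond, and N4-C6 drops to a double bond.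

The step drawn here, read from left to right, is a [3,3]-sigmatropic rearrangement of an allylic cyanate or thiocyanate to an isocyanate or isothiocyanate.

At the saddle point the reacting atoms S1, C2, C8, C9, N4 and C6 form a ring of six atoms. The saddle point and the minima on both sides were optimised at B3LYP-D3(BJ)/def2-SVP. Two further levels, B3LYP-D3(BJ)/6-31G(d) and B3LYP-D3(BJ)/def2-TZVP, are single points on those geometries. That leaves three questions open. What does going from the geometry's own level to each of the others do to the barrier? How high is the barrier at each of the three levels? And what is the reaction energy at each of them?

For the numbers, unless the sentence names something else, read every energy as electronic energy at B3LYP-D3(BJ)/def2-SVP in the gas phase and every barrier as measured from the reactant at its lowest located minimum.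

Take the basis sets one after another. With the first of the single points, in electronic energy in the gas phase, the change from B3LYP-D3(BJ)/def2-SVP to B3LYP-D3(BJ)/6-31G(d)//B3LYP-D3(BJ)/def2-SVP lowers the barrier, counted from the reactant at its lowest located minimum, by 1.2 kcal/mol. With the second, in electronic energy in the gas phase, the change from B3LYP-D3(BJ)/def2-SVP to B3LYP-D3(BJ)/def2-TZVP//B3LYP-D3(BJ)/def2-SVP moves the barrier, counted from the reactant at its lowest located minimum, by 0.0 kcal/mol: the two values count as about the same.

Now the barriers themselves, in the same order of levels, with the geometry's own level in front. The barrier in electronic energy above the reactant at its lowest located minimum in the gas phase, always with the saddle point and the minima on both sides as optimised at B3LYP-D3(BJ)/def2-SVP, comes to 13.5 kcal/mol at B3LYP-D3(BJ)/def2-SVP, 12.3 kcal/mol at B3LYP-D3(BJ)/6-31G(d) and 13.5 kcal/mol at B3LYP-D3(BJ)/def2-TZVP.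

Last comes the energy between the two ends of the path, `CC(C)(/C=C/c1ccc(F)cc1)SC#N` on the left and `CC(C)=C[C@H](N=C=S)c1ccc(F)cc1` on the right. Beginning from the geometry's own level, the calculation finds a -7.5 kcal/mol reaction energy at B3LYP-D3(BJ)/def2-SVP in the gas phase, in electronic energy, between the reactant and the product, each at its lowest located minimum. The first single point brings a -5.6 kcal/mol reaction energy at B3LYP-D3(BJ)/6-31G(d)//B3LYP-D3(BJ)/def2-SVP in the gas phase, in electronic energy, between the reactant and the product, each at its lowest located minimum. The second brings a -3.7 kcal/mol reaction energy at B3LYP-D3(BJ)/def2-TZVP//B3LYP-D3(BJ)/def2-SVP in the gas phase, in electronic energy, between the reactant and the product, each at its lowest located minimum. Outside that comparison, ωB97M-V/def2-TZVP, which benchmarks usually find more accurate, gives this step a barrier of 22.4 kcal/mol and a reaction energy of -1.6 kcal/mol on the same geometries.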